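`COC[C:3](COC)=[S+:8][O-:2].C[C:1]#[C:9]Br>>COC[C:3]1(COC)[S:8][O:2][C:9](Br)=[C:1]1C`

`C[C:3](C)=[S+:8][O-:2].C[C:1]#[C:9]Br>>C[C:3]1(C)[S:8][O:2][C:9](Br)=[C:1]1C`

Read from left to right, both reactions drawn here are of one class: each is a 1,3-dipolar cycloaddition of a sulfine (a thiocarbonyl oxide) to an alkyne.

The single change between the two structures lies on C3 of the sulfine: the methoxymethyl member carries two methoxymethyl groups there, and the methyl member carries two methyl groups. Each methoxymethyl group is joined to C3 through its methylene carbon, and its ether oxygen stands one carbon away from C3. Everything else in the two drawings is the same. In each sulfine, C3 is double-bonded to S8, and S8 bears O2; the drawing places a formal positive charge on S8 and a formal negative charge on O2. The second molecule, common to both members, is an alkyne with a triple bond C1-C9; C1 bears a methyl group and C9 bears a bromine atom. Two bonds form, C3-C1 and O2-C9, and no bond breaks as drawn. C3-S8 drops to a single bond, and C1-C9 drops to a double bond. The changed groups therefore sit on an atom that gains a bond. Each product is a neutral ring of five atoms, running C3, S8, O2, C9, C1; C3 keeps its two groups, and the double bond C1-C9 carries the methyl group and the bromine atom.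

The geometries come from the gas phase for both media; which barrier is the lower is said only for gaps over 1.0 kcal/mol; every barrier below is an electronic energy at B3LYP-D3(BJ)/def2-SVP; the two barriers have the same kind of zero: the separated molecules. In the gas phase the calculation gives 12.4 kcal/mol for the methoxymethyl member and 16.9 kcal/mol for the methyl member; the gap is 4.5 kcal/mol, and the lower barrier is the methoxymethyl member's. The methoxymethyl member's barrier stands at 13.4 kcal/mol and the methyl member's at 18.1 kcal/mol in a conductor-like polarizable continuum model of toluene: the two lie 4.7 kcal/mol apart, and the methoxymethyl member has the lower barrier. Set against the gas phase, the conductor-like model of toluene moves the methoxymethyl member's barrier by +1.0 kcal/mol and the methyl member's by +1.2 kcal/mol: the gap (the methyl member's barrier less the methoxymethyl member's) goes from +4.5 kcal/mol to +4.7 kcal/mol and so moves by 0.2 kcal/mol. Among 562 counted pairs that 457 reactions of the class form, the median size of a barrier's move is 1.6 kcal/mol, that of a gap's move 0.2 kcal/mol; 0.5 kcal/mol or less is the move of eight gaps in ten; of the 276 pairs whose gap is called in the gas phase, the order in the conductor-like model of toluene is the same in 243, the reverse in none and too close to call in 33; this pair is among those counted. If a further pair of this class is in question, the gap in the conductor-like model of toluene is estimated as the gap in the gas phase, plus or minus 0.5 kcal/mol in eight cases of ten; a single barrier is another matter: its median move, 1.6 kcal/mol, is at least twice the gap's, 0.2 kcal/mol; these numbers leave aside how near the continuum model comes to the truth. The gap of this pair moves by 0.2 kcal/mol, which lies within the 0.5 kcal/mol that covers eight cases of ten; the order of the two holds, with the methoxymethyl member the lower in the gas phase as in the conductor-like model of toluene.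

How often such an estimate holds was counted on some computed cases of the class; for further cases it may hold less often.

The def2-SVP basis is too small for the bonds of oxidised sulfur. Outside that comparison, on the same geometries, the more reliable ωB97M-V/def2-TZVP gives gas-phase barriers of 22.9 kcal/mol for the methoxymethyl member and 26.4 kcal/mol for the methyl member.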